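The bonds to make and break are read off `O=[C:3](O)[OH:4].C=[CH:6]C>>C=[C:6](C)[C:3](=O)O.[OH2:4]`, by the labels on C3, O4 and C6. A class here gathers steps in which the same bonds change; in this step a carbon-carbon bond forms, a hydrogen-oxygen bond forms, a carbon-hydrogen bond breaks and a carbon-oxygen bond breaks; its fellow members are steps that start from two molecules, from a public data set, recomputed here. Membership goes by the changing bonds and by which of them share an atom, not by what else the molecules bear; the largest member has 10 non-hydrogen atoms.

The first molecule, `O=[C:3](O)[OH:4]`, is carbonic acid. Its central carbon, C3, carries three oxygens: one by a double bond, one as a hydroxyl group that takes no part in the change, and O4, a second hydroxyl group with one hydrogen of its own. The second molecule, `C=[CH:6]C`, is propene. C6 is its middle carbon, double-bonded to a methylene end, single-bonded to a methyl group, and bearing one hydrogen, H6. Neither molecule carries a formal charge as drawn. C6-C3 forms between the middle carbon of propene and the central carbon of the acid. H6-O4 forms between the hydrogen on that alkene carbon and the hydroxyl oxygen. C6-H6 breaks on the propene side, and C3-O4 breaks on the acid side. At the saddle point the reacting atoms form a ring of four atoms. The product `C=[C:6](C)[C:3](=O)O` is methacrylic acid, its carboxylic acid group standing on C6 through the new C6-C3 bond, where H6 stood in propene. The other product, `[OH2:4]`, is water, with O4 now bearing the former H6 and its own hydrogen.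

B3LYP-D3(BJ)/def2-SVP for energies, geometries and harmonic frequencies alike, ideal gases at 298.15 K and 1 atm each; in this class two molecules meet at the saddle point, and barriers count from the separated molecules. The Gibbs free energy of activation is the electronic barrier plus the changes in zero-point energy and thermal enthalpy, plus the entropy term, which is minus the temperature times the change in entropy. This step has an electronic barrier of 74.1 kcal/mol; in free energy it stands at 81.7 kcal/mol: a correction of +7.6 kcal/mol. Taken alone the entropy term amounts to +11.3 kcal/mol; joining two freely moving molecules into one unit at the saddle point trades translation and rotation for vibration. 71 steps of the class are counted: their median correction is +8.2 kcal/mol, and four of five run from +6.4 kcal/mol to +9.4 kcal/mol; this step's correction lies inside that range. Adding 8.2 kcal/mol to the electronic barrier of each of these steps gave the one in free energy to within 1.8 kcal/mol in at least four cases in five: the margin to keep. Applied here the rule yields 82.3 kcal/mol, the calculation 81.7 kcal/mol; that leaves 0.6 kcal/mol, which is inside the margin.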